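An aldehyde group and a ketone group sit on either side of one methylene in the step `C[C:4](=[O:3])[CH2:7][CH:1]=O>>C[C:4]([O:3][CH:1]=O)=[CH2:7]`. C1 is the aldehyde carbon: it bears its hydrogen and its doubly bonded oxygen, and its remaining bond runs to C7. C7 is the methylene carbon, with two hydrogens, bonded to C1 and to C4. C4 is the ketone carbon, and it carries a methyl group and the doubly bonded O3. The reactant is a keto aldehyde with four carbons in its chain, and the step has one molecule on each side: an isomerisation. The steps of its class are taken from two public data sets and computed anew: those in which the same pattern of bonds between the same elements forms, breaks and changes in order.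

Now the bonds, read off the labels. O3-C1 forms, which joins the ketone oxygen to the aldehyde carbon. C7-C1 breaks, which parts the aldehyde carbon from the methylene carbon. C4-C7 rises to a double bond. C4-O3 drops to a single bond. That makes one bond formed, one broken and two changed in order. Every hydrogen stays on its carbon: C1 keeps its hydrogen, C7 its two, and the methyl group on C4 stays as drawn. O3, C4, C7 and C1 are the reacting atoms, and at the saddle point they form a ring of four atoms. The product is isopropenyl formate, an enol ester. New in it are the ester link through O3, between C4 and the formyl carbon C1, and the end methylene C7, doubly bonded to C4. C1 now bears its hydrogen, its carbonyl oxygen and O3, and C4 bears the methyl group, O3 and C7.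

The geometries come from B3LYP-D3(BJ)/def2-SVP; the barriers, electronic energies in the gas phase, count from the minimum at the reactant end of the path. This step's barrier is 53.0 kcal/mol at B3LYP/def2-SVP and 52.7 kcal/mol at B3LYP-D3(BJ)/def2-SVP: it moves by -0.3 kcal/mol. Eight of ten of the 241 steps of its class computed alike show a move between -0.4 kcal/mol and +0.7 kcal/mol, with a median of +0.3 kcal/mol: this step lies inside that span. Between B3LYP/def2-SVP and B3LYP-D3(BJ)/def2-SVP the class's median move is small, +0.3 kcal/mol: on a next step of this class computed alike it is the allowance that counts: 0.7 kcal/mol around the barrier at B3LYP/def2-SVP with the median added, as in eight of ten or more of these steps. This step's own sum, 53.3 kcal/mol, misses its barrier at B3LYP-D3(BJ)/def2-SVP by 0.6 kcal/mol: within the allowance; taken as it is, the barrier at B3LYP/def2-SVP misses that at B3LYP-D3(BJ)/def2-SVP by 0.3 kcal/mol; this step is itself among the 241 steps counted.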